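`[BH3-:2][NH3+:3].FC(F)[C:9](c1ccccc1Cl)=[O:5]`

Take two reactions and change one thing: the group on C9. In the first it is 2-chlorophenyl, and the reaction as drawn is `[BH3-:2][NH3+:3].FC(F)[C:9](c1ccccc1Cl)=[O:5]>>[BH2:2][NH2:3].FC(F)[C@H:9](c1ccccc1Cl)[OH:5]`. In the second it is pentafluorophenyl, with `O=C(c1c(F)c(F)c(F)c(F)c1F)C(F)F` in place of `O=C(c1ccccc1Cl)C(F)F`, and the rest of the drawing stays as it was.

Where does this group sit? Read the drawing: H2-C9 forms and H3-O5 forms, B2-H2 breaks and H3-N3 breaks, all in the same step. The ring stands directly on C9, an atom that gains a bond, and O5 is the neighbour of C9. You have two questions now. What does the swap do to the barrier? And what happens to each of those four bonds at the transition state?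

What follows is electronic energy at ωB97M-V/def2-TZVP on geometries from B3LYP-D3(BJ)/def2-SVP in the gas phase wherever nothing else is named, with each barrier counted from the separated molecules. For this swap, going from the 2-chlorophenyl member to the pentafluorophenyl member lowers the barrier in electronic energy above the separated molecules at ωB97M-V/def2-TZVP//B3LYP-D3(BJ)/def2-SVP in the gas phase by 1.4 kcal/mol, from 1.6 kcal/mol to 0.2 kcal/mol.

Now look at each transition state. By bond order is meant the Wiberg bond order in the IAO basis, at B3LYP-D3(BJ)/def2-SVP. Where on the path do the two stand? The transition state is early in both members.

Begin at C9, where the ring sits. How long is the bond arriving there? H2-C9 at the transition state of the pentafluorophenyl member, 1.46 Å, is longer than that bond at the transition state of the 2-chlorophenyl member, 1.42 Å. Step across to O5, the other atom of the carbonyl group. What about the hydrogen arriving there? H3-O5 at the transition state of the pentafluorophenyl member, 1.51 Å, is longer than that bond at the transition state of the 2-chlorophenyl member, 1.42 Å, and the share of its change in bond order that H3-O5 has made at the transition state of the pentafluorophenyl member, 19%, is smaller than that at the transition state of the 2-chlorophenyl member, 30%. H3 is the hydrogen that leaves N3. How far has that bond come? The share of its change in bond order that H3-N3 has made at the transition state of the pentafluorophenyl member, 19%, is smaller than that at the transition state of the 2-chlorophenyl member, 28%. For the remaining measures, the two members are about the same in the H3-N3 distance, the share of its change in bond order that H2-C9 has made and the share of its change in bond order that B2-H2 has made, all at the transition state.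

Which bonds have come further inside each structure? At the transition state of the 2-chlorophenyl member, H3-O5 is less advanced than B2-H2, and B2-H2 is further along than H3-N3 at the transition state of the 2-chlorophenyl member. Now the other member: at the transition state of the pentafluorophenyl member, H3-O5 is less advanced than B2-H2, and at the transition state of the pentafluorophenyl member, H3-N3 is less advanced than B2-H2. Its bond to C9 comes next: at the transition state of the pentafluorophenyl member, H3-O5 is less advanced than H2-C9, and H2-C9 is further along than H3-N3 at the transition state of the pentafluorophenyl member. For H3, the hydrogen on its way to O5, at the transition state of the pentafluorophenyl member, H3-N3 and H3-O5 are about equally far along.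

Where does the step end? The reaction energy in electronic energy between the separate, relaxed molecules of the two sides at ωB97M-V/def2-TZVP//B3LYP-D3(BJ)/def2-SVP in the gas phase for the pentafluorophenyl member, -32.0 kcal/mol, is lower than that for the 2-chlorophenyl member, -30.0 kcal/mol.

And the H3-O5 distance at the transition state: does it go along with the barrier?

In this pair the lower barrier in electronic energy above the separated molecules at ωB97M-V/def2-TZVP//B3LYP-D3(BJ)/def2-SVP in the gas phase goes with the longer H3-O5 distance at the transition state.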